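What is the barrier of this step, and on what does the quoted number depend? The bonds to be made and broken are read from `COC(OC)/[C:8]([CH-:5][N+:6]#[C:3]C)=[N:4]\C>>COC(OC)[c:8]1[cH:5][n:6][c:3](C)[n:4]1C`. The one bond to be made is C3-N4, and none has to be broken. C8-N4 drops to a single bond, C3-N6 drops from the triple bond drawn to a double bond, and C5-C8 rises to a double bond. In the reactant, N6 carries a formal positive charge and C5 a formal negative charge; the product carries neither. The product has a five-membered ring with two nitrogen atoms. C3 and N4 each carry a methyl group, and C8 carries a carbon with two methoxy groups.

As drawn, from left to right, this step is a ring closure of a C-imidoyl nitrile ylide to an imidazole.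

How high is the climb to the saddle point? From which minimum is it counted? Does it move with the level of theory, and with the medium?

For the energies, what follows is electronic energy at ωB97M-V/def2-TZVP on geometries from B3LYP-D3(BJ)/def2-SVP in the gas phase wherever nothing else is named, with each barrier counted from the reactant at its lowest located minimum. The calculation gives a 0.8 kcal/mol barrier in electronic energy above the reactant at its lowest located minimum at ωB97M-V/def2-TZVP//B3LYP-D3(BJ)/def2-SVP in the gas phase.

Only one molecule reacts here, and its starting minimum can be taken in a second way: as the minimum from which the path itself sets out. That count gives a 0.8 kcal/mol barrier in electronic energy above the minimum at the reactant end of the path at ωB97M-V/def2-TZVP//B3LYP-D3(BJ)/def2-SVP in the gas phase.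

Now the level of theory, on unchanged geometries. With the saddle point and the minima on both sides kept as optimised at B3LYP-D3(BJ)/def2-SVP, the barrier in electronic energy above the reactant at its lowest located minimum in the gas phase comes to 1.4 kcal/mol at B3LYP-D3(BJ)/def2-SVP, 1.9 kcal/mol at M06-2X/6-31G(d), 1.4 kcal/mol at ωB97X-D/6-311+G(d,p) and 0.8 kcal/mol at ωB97M-V/def2-TZVP. Two shifts can be read against the level of the geometries. Set against B3LYP-D3(BJ)/def2-SVP, M06-2X/6-31G(d)//B3LYP-D3(BJ)/def2-SVP moves the barrier, counted from the reactant at its lowest located minimum, by 0.5 kcal/mol, which counts as about the same, both in electronic energy in the gas phase. In the same way, set against B3LYP-D3(BJ)/def2-SVP, ωB97X-D/6-311+G(d,p)//B3LYP-D3(BJ)/def2-SVP moves the barrier, counted from the reactant at its lowest located minimum, by 0.0 kcal/mol, which counts as about the same, both in electronic energy in the gas phase.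

The medium comes last, with one solvent under two continuum models. Going from the gas phase to a conductor-like polarizable continuum model of acetonitrile at B3LYP-D3(BJ)/def2-SVP, in electronic energy, moves the barrier, counted from the reactant at its lowest located minimum, by 1.0 kcal/mol, which counts as about the same. Equally, going from the gas phase to the SMD (solvation model based on density) continuum model of acetonitrile at B3LYP-D3(BJ)/def2-SVP, in electronic energy, moves the barrier, counted from the reactant at its lowest located minimum, by 1.0 kcal/mol, which counts as about the same. The other solvent is treated under the same two models. Going from the gas phase to a conductor-like polarizable continuum model of toluene at B3LYP-D3(BJ)/def2-SVP, in electronic energy, moves the barrier, counted from the reactant at its lowest located minimum, by 0.5 kcal/mol, which counts as about the same. Equally, going from the gas phase to the SMD (solvation model based on density) continuum model of toluene at B3LYP-D3(BJ)/def2-SVP, in electronic energy, moves the barrier, counted from the reactant at its lowest located minimum, by 0.5 kcal/mol, which counts as about the same.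

Where does the step lead? The step has a -70.0 kcal/mol reaction energy in electronic energy between the minima at the two ends of the path at ωB97M-V/def2-TZVP//B3LYP-D3(BJ)/def2-SVP in the gas phase. It also has a -63.3 kcal/mol reaction energy in electronic energy between the minima at the two ends of the path at B3LYP-D3(BJ)/def2-SVP in the gas phase.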